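What can be trusted before any calculation? What is drawn. Start with the diazo partner, `CC(=O)[CH:6]=[N+:1]=[N-:7]`: an acetyl group sits on C6, C6 is bonded to N1, and N7 stands at the end of the chain. Then the alkyne, `c1cc(C[C:5]#[CH:4])co1`: C4 carries a hydrogen atom, while C5 carries a methylene group that leads to a furan ring. Each molecule thus has two unlike ends, and what has to be known is which end meets which. Two pairings exist. One is the substituted carbon at nitrogen path, `CC(=O)[CH:6]=[N+:1]=[N-:7].c1cc(C[C:5]#[CH:4])co1>>CC(=O)[C@@H:6]1[N:1]=[N:7][C:5](Cc2ccoc2)=[CH:4]1`, where C6-C4 forms and N7-C5 forms. The other is the substituted carbon at carbon path, `CC(=O)[CH:6]=[N+:1]=[N-:7].c1cc(C[C:5]#[CH:4])co1>>CC(=O)[C@H:6]1[N:1]=[N:7][CH:4]=[C:5]1Cc1ccoc1`, where C6-C5 forms and N7-C4 forms. Both drawn products hold a ring of five atoms: C6, N1, N7 and the two alkyne carbons. In both, C6-N1 drops to a single bond and the alkyne's triple bond drops to a double bond. The drawings part in one respect. With the substituted carbon at carbon, the acetyl group and the furylmethyl group stand on neighbouring ring atoms, C6 and C5. With the substituted carbon at nitrogen, C4 lies between the two atoms that bear them.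

What might one conclude from the structures alone? The forecaster reasoned that C6 would be the nucleophilic end of the dipole and N7 its electrophilic end. It thought that the furylmethyl group would leave C4 as the electron-poor and accessible alkyne carbon, but it was probably mistaken about the polarity, since such an alkyl group usually makes the terminal carbon the more electron-rich one. The forecaster argued that pairing C6 with C4 would bring the nucleophilic end to that supposedly electron-poor carbon and would keep the acetyl and furylmethyl groups apart. The rival pairing would, in the same reasoning, set those groups on adjacent atoms and send nitrogen to the less suitable carbon. The forecaster judged that these two effects would point the same way, and it expected that the substituted carbon at nitrogen path would have the lower barrier.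

Here the level is ωB97M-V/def2-TZVP//B3LYP-D3(BJ)/def2-SVP in the gas phase, energies are told in electronic energy and a barrier is measured from the separated molecules, save where something else is named. On the two barriers, the blind forecast that the substituted carbon at nitrogen path would have the lower barrier does not hold: the barrier in electronic energy above the separated molecules at ωB97M-V/def2-TZVP//B3LYP-D3(BJ)/def2-SVP in the gas phase on the substituted carbon at nitrogen path, 17.0 kcal/mol, and that on the substituted carbon at carbon path, 16.5 kcal/mol, are about the same.

What do the saddle points behind these barriers look like? In both transition states the acetyl carbonyl group is s-trans to the reacting C6-N1 double bond, and in each the reacting atoms form a ring of five atoms. Bond orders are Wiberg bond orders in the IAO basis and charges are IAO charges, at B3LYP-D3(BJ)/def2-SVP. One optimised structure has C6-C4 at 2.20 Å and N7-C5 at 2.26 Å at the transition state of the substituted carbon at nitrogen path. Its rival has C6-C5 at 2.26 Å and N7-C4 at 2.19 Å at the transition state of the substituted carbon at carbon path. Do the barriers stand apart by enough to carry weight? The barrier in electronic energy above the separated molecules at ωB97M-V/def2-TZVP//B3LYP-D3(BJ)/def2-SVP in the gas phase of the substituted carbon at carbon path and that of the substituted carbon at nitrogen path lie 0.5 kcal/mol apart, which counts as about the same. Can the two paths be ranked at all? The substituted carbon at carbon path and the substituted carbon at nitrogen path lie too close to name a winner.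

A sceptic still wants to see what the two saddle points share and where they part. Where along the reaction coordinate do they stand? The transition state is early in both paths. Do the two new bonds of the rival keep pace with each other? At the transition state of the substituted carbon at carbon path, C6-C5 and N7-C4 are about equally far along.

What about the charges on the reacting atoms? The charge on C6 at the transition state of the substituted carbon at nitrogen path, -0.16 e, and that at the transition state of the substituted carbon at carbon path, -0.17 e, are about the same. The alkyne carbons of one saddle point show a charge of -0.24 e on C4 at the transition state of the substituted carbon at nitrogen path and a charge of -0.05 e on C5. Those of the other show a charge of -0.25 e on C4 at the transition state of the substituted carbon at carbon path and a charge of -0.04 e on C5. The remaining terminal atom shows a charge of -0.08 e on N7 at the transition state of the substituted carbon at nitrogen path and a charge of -0.06 e on N7 at the transition state of the substituted carbon at carbon path.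

Do the two ring products differ in energy? The reaction energy in electronic energy between the separate, relaxed molecules of the two sides at ωB97M-V/def2-TZVP//B3LYP-D3(BJ)/def2-SVP in the gas phase on the substituted carbon at nitrogen path, -51.3 kcal/mol, and that on the substituted carbon at carbon path, -51.4 kcal/mol, are about the same. What do the barriers look like at the level of the geometry optimisation itself? The barrier in electronic energy above the separated molecules at B3LYP-D3(BJ)/def2-SVP in the gas phase on the substituted carbon at nitrogen path, 13.3 kcal/mol, is higher than that on the substituted carbon at carbon path, 11.3 kcal/mol.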